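Let us put both reactions on the board and read the structures before anything else. The amino member is `C/[C:8](N)=[C:2](N)/[CH:5]=[CH:1]/N>>C[C:8]1(N)[CH:1](N)[CH:5]=[C:2]1N`, and the methyl member is `C/[CH:1]=[CH:5]/[C:2](N)=[C:8](/C)N>>C[CH:1]1[CH:5]=[C:2](N)[C:8]1(C)N`. In both we have a four-carbon chain running C8, C2, C5, C1. C8 carries an amino group and a methyl group, C2 carries an amino group, and C5 carries only hydrogen. The C8-C1 bond forms, and a ring of four atoms closes. The one group that varies sits on C1, an atom that gains a bond.

What would one expect from that alone? The forecaster reasoned that an amino group on C1 is conjugated through its lone pair with the whole four-carbon chain in the reactant. It reasoned that this conjugation would be lost once C1 becomes saturated, and that a good share of the loss would be paid at the transition state. A methyl group on C1 was expected to give up almost nothing in the same motion. The forecaster argued that the new bond in the amino member would bring two amino-bearing carbons next to each other, with their lone pairs close. It thought that a third amino group might ease the closure somewhat, but that this help should count for little against the lost conjugation.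

Now we need energies, and for those the level is ωB97M-V/def2-TZVP//B3LYP-D3(BJ)/def2-SVP in the gas phase and the energies are given in electronic energy, unless something else is named; a barrier is counted from the minimum at the reactant end of the path. On the order of the two barriers: the blind forecast that the methyl member would have the lower barrier does not hold: the barrier in electronic energy above the minimum at the reactant end of the path at ωB97M-V/def2-TZVP//B3LYP-D3(BJ)/def2-SVP in the gas phase for the methyl member, 44.2 kcal/mol, is higher than that for the amino member, 38.2 kcal/mol. Side by side, the calculation gives that the barrier in electronic energy above the minimum at the reactant end of the path at ωB97M-V/def2-TZVP//B3LYP-D3(BJ)/def2-SVP in the gas phase of the amino member lies 6.0 kcal/mol below that of the methyl member. On the size of the gap: the blind forecast of 2.0 kcal/mol for the gap by which the methyl member would lie below the other, both barriers taken in electronic energy above the minimum at the reactant end of the path at ωB97M-V/def2-TZVP//B3LYP-D3(BJ)/def2-SVP in the gas phase, came out 8.0 kcal/mol too large.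

We turn to the two transition states. The group we changed stands on C1, and the bond to ask about is C8-C1. The calculation finds that C8-C1 at the transition state of the methyl member, 2.22 Å, and that bond at the transition state of the amino member, 2.21 Å, are about the same. As for the place on the path, the transition state is central in both members.

Next we ask about charges, where by bond order is meant the Wiberg bond order in the IAO basis, by charge the IAO charge, at B3LYP-D3(BJ)/def2-SVP. We begin at C1, the carbon bearing the varied group, and the calculation finds that the charge on C1 at the transition state of the methyl member, -0.10 e, is more negative than that at the transition state of the amino member, 0.00 e. At the other end of the new bond, the charge on C8 at the transition state of the amino member, 0.02 e, is more negative than that at the transition state of the methyl member, 0.09 e.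

Where each step ends is the next entry on the board, and the calculation finds that the reaction energy in electronic energy between the minima at the two ends of the path at ωB97M-V/def2-TZVP//B3LYP-D3(BJ)/def2-SVP in the gas phase for the amino member, 6.3 kcal/mol, is higher than that for the methyl member, 4.2 kcal/mol.

Which charge goes with the barrier in this pair?

In this pair the lower barrier in electronic energy above the minimum at the reactant end of the path at ωB97M-V/def2-TZVP//B3LYP-D3(BJ)/def2-SVP in the gas phase goes with the less positive charge on C8 at the transition state.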